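Student: When this five-membered sulfur ring loses sulfur dioxide, how do the Z-alkene path and the E-alkene path compare?

Tutor: Start with the fork. Both paths begin from the same ring, written `CC(C)[C:9]1=[CH:1][C@@H:7](C)[S:8](=O)(=O)[CH2:5]1` for the Z-alkene path and `CC(C)[C:9]1=[CH:1][C@H:7](C)[S:8](=O)(=O)[CH2:5]1` for the E-alkene path, and the two drawings differ only in the configuration at C7. They are mirror images, and either enantiomer can take either path. Put the labels beside your drawing and walk round the ring with me. C9 carries the isopropyl group and has a double bond to C1. C1 is joined to C7, and C7 carries the methyl group and is bonded to S8. S8 bears two oxygens and is bonded to C5, a methylene carbon, and C5 is bonded to C9.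

With labels on the reacting atoms, the Z-alkene path is `CC(C)[C:9]1=[CH:1][C@@H:7](C)[S:8](=O)(=O)[CH2:5]1>>CC(C)[C:9](/[CH:1]=[CH:7]\C)=[CH2:5].O=[S:8]=O` and the E-alkene path is `CC(C)[C:9]1=[CH:1][C@H:7](C)[S:8](=O)(=O)[CH2:5]1>>CC(C)[C:9](/[CH:1]=[CH:7]/C)=[CH2:5].O=[S:8]=O`. The bookkeeping is the same on both. C7-S8 breaks and C5-S8 breaks, C7-C1 rises to a double bond, C9-C5 rises to a double bond, and C1-C9 drops to a single bond. Two bonds break, both at S8, and the four carbons C5, C9, C1 and C7 stay in a row. What differs is the product diene, with its double bond between C1 and C7: `C=C(/C=C\C)C(C)C` is the Z-alkene and `C=C(/C=C/C)C(C)C` is the E-alkene.

Three questions stand open. How far has each path come at its transition state? How high is each barrier? And what sets the two transition states apart?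

Take the bonds before any energy. The bond orders are of Wiberg's kind, in the IAO basis and the charges are IAO charges, at B3LYP-D3(BJ)/def2-SVP. Where does each transition state stand on its path? The transition state is central in both paths. What about the progress of C7-S8 and C5-S8, and the charges on C7 and C5? The two paths are about the same in the mean share of their change in bond order that the two breaking bonds have made, the charge on C7 and the charge on C5, all at the transition state.

Now the heights. Barriers are counted from the reactant at its lowest located minimum; unless something else is named they are given in electronic energy, in the gas phase, at ωB97M-V/def2-TZVP//B3LYP-D3(BJ)/def2-SVP. In the calculation, from the E-alkene path to the Z-alkene path the barrier in electronic energy above the reactant at its lowest located minimum at ωB97M-V/def2-TZVP//B3LYP-D3(BJ)/def2-SVP in the gas phase goes up by 5.6 kcal/mol, from 33.6 kcal/mol to 39.2 kcal/mol. With both barriers in place, the E-alkene path is favoured over the Z-alkene path, of the paths computed.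

Next, the two transition states side by side, one question at a time. What synchronicity does each one have? The synchronicity at the Z-alkene transition state, 0.89, is larger than that at the E-alkene transition state, 0.83. And how much positive charge does S8 carry at each saddle point? The charge on S8 at the E-alkene transition state, 1.51 e, is more positive than that at the Z-alkene transition state, 1.48 e.

Now look at the product side of each path, the diene and sulfur dioxide as separate molecules. The reaction energy in electronic energy between the separate, relaxed molecules of the two sides at ωB97M-V/def2-TZVP//B3LYP-D3(BJ)/def2-SVP in the gas phase on the Z-alkene path, 21.9 kcal/mol, is higher than that on the E-alkene path, 19.5 kcal/mol.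

One last comparison remains for you to set beside the gap you have already seen. The barrier in electronic energy above the reactant at its lowest located minimum at B3LYP-D3(BJ)/def2-SVP in the gas phase on the Z-alkene path, 23.7 kcal/mol, is higher than that on the E-alkene path, 19.5 kcal/mol.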